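`COC(=O)c1ccc(/[N:1]=[CH:2]/[C:8](C(=O)OC)=[N+:6]=[N-:5])cc1`

What has to happen to the bonds N1-N5, N6-N5, C2-C8 and N1-C2 in `COC(=O)c1ccc(/[N:1]=[CH:2]/[C:8](C(=O)OC)=[N+:6]=[N-:5])cc1>>COC(=O)c1ccc(-[n:1]2[cH:2][c:8](C(=O)OC)[n:6][n:5]2)cc1`?

The step drawn here, read from left to right, is a ring closure of an alpha-diazoimine to a 1,2,3-triazole.

N1-N5 is the one bond that has to be made, and no bond has to be broken outright. In the reactant N1 and N5 stand at the two ends of an open chain of five atoms, running N1, C2, C8, N6, N5. The bonds along this chain change their order. C2-C8 is drawn as a single bond in the reactant and gains double-bond character. N1-C2 is drawn as the double bond of the imine and drops to a single bond, as does the C8-N6 double bond. N6-N5 is drawn as a double bond in the diazo group and stays one in the Kekulé form of the triazole, but its computed bond order goes down.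

The reacting atoms carry the following in the reactant. N1 bears a benzene ring, and that ring has a methyl ester group at the position opposite N1. C2 bears a hydrogen atom. C8 bears a second methyl ester group and is joined to the diazo group through N6. N6 carries a formal positive charge and N5, the terminal atom, a formal negative charge.

What is new in the product is a five-membered ring of N1, C2, C8, N6 and N5, closed by N1-N5 and free of formal charges. N1 keeps its benzene ring, C2 its hydrogen atom and C8 its ester group, while N6 and N5 bear no substituent.

Gas phase, electronic energies, barriers from the reactant at its lowest located minimum; the geometries come from B3LYP-D3(BJ)/def2-SVP. From B3LYP-D3(BJ)/def2-SVP to B3LYP-D3(BJ)/def2-TZVP this step's barrier goes from 7.4 kcal/mol to 8.5 kcal/mol: by +1.1 kcal/mol. The class's own record, 64 steps computed alike: a median move of +1.0 kcal/mol, eight of ten from +0.4 kcal/mol to +1.3 kcal/mol: this step lies inside that span. What to allow for on a next step of this class computed alike: 0.6 kcal/mol around the barrier at B3LYP-D3(BJ)/def2-SVP with the class's median added, as in eight of ten or more of these steps. Held against this step: the sum, 8.4 kcal/mol, lies 0.1 kcal/mol from the barrier at B3LYP-D3(BJ)/def2-TZVP, 8.5 kcal/mol: inside the allowance.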